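How high is the barrier for this ring to change its shape? The drawing supplies the structure: `c1ccccc1[N:1]1[CH2:2][CH2:5][N:3]([CH2:6][CH2:4]1)c1c2c(C(OCC)=O)c(C)oc2ncc1`. No bond forms or breaks: this is a piperazine ring passing out of its chair. A furan ring fused to a pyridine ring forms the core, and the furan ring carries a methyl group and an ethyl ester. N3 joins the moving ring to the pyridine ring, on the carbon beside the ring junction, and N1 carries a phenyl group. The moving part reads C5-C2-N1-C4-C6-N3, the whole ring. The origin of both geometries and energies is OrbMol v2 (a neural network potential).

The forecaster began with the ring itself and reasoned that leaving the chair meant crossing a half-chair-like crest, where several ring torsions came towards eclipsing. A plain saturated carbon ring of the same size served as the yardstick, and piperazine was taken to start from a similar figure, with milder eclipsing about its carbon-nitrogen bonds, as each nitrogen holds a lone pair in place of a hydrogen and can flatten or pyramidalise to absorb strain. N1, bearing the phenyl group and partly planar through conjugation, seemed to make the torsions about C2-N1 and C4-N1 soft, and the phenyl ring could rotate to keep its overlap during the motion, which pointed to a slightly reduced barrier. N3 was judged differently: the ethyl ester in the neighbouring bay position probably turned the piperazine out of the plane of the heteroaromatic core, leaving N3 less conjugated and more pyramidal than N1. C5 and C6 were pictured pressing against the ester and the pyridine ring hydrogen in the chair, and the move towards the twist-boat might either add cost at the crest or relieve a little strain, effects the forecaster took to roughly cancel, apart from a modest penalty from the ester contact. On balance the softened nitrogens were thought to outweigh the crowding, which placed the barrier slightly below that of the carbon ring.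

The calculation then traced the path. The ring begins as a chair and ends as a twist-boat. The sum of the three bond angles at N1 moves from about 345° through 343° at the top to about 360°. In the chair the angle sum at N3 is about 360°, at the top 355°, in the twist-boat about 355°. The guess that N3 would be more pyramidal than N1 did not hold in the chair or at the top. Barriers start from the starting minimum, in gas-phase electronic energy. The motion requires a climb of 7.0 kcal/mol to the saddle point. The path was traced from a single starting conformer. The guess for the barrier, 9.5 kcal/mol, lay 2.5 kcal/mol too high. The potential approximates ωB97M-V/def2-TZVPD. End minus start comes to 0.2 kcal/mol, and the two count as level. The inverted chair lies beyond this step and was not computed.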